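Start at the reactant end of the path, where no bond has begun to change and two separate molecules lie side by side. Here is the step in full, with labels on the atoms that react: `COC(=O)[C:2](C#N)=[N+:3]=[N-:8].C[CH:1]=[CH2:6]>>COC(=O)[C@@:2]1(C#N)[N:3]=[N:8][C@H:1](C)[CH2:6]1`. The step drawn here, read from left to right, is a 1,3-dipolar cycloaddition of a diazo compound to an alkene.

What do you have on the left? One partner holds a chain of three atoms, C2, N3 and N8. C2 is drawn with a double bond to N3, and N3 with a double bond to N8; N3 carries the formal positive charge and N8 the formal negative one. What sits on C2? Two groups and no hydrogen: a methyl ester, attached through its carbonyl carbon, and a cyano group, attached through its own carbon. The other partner is propene, whose double bond joins C1 and C6. C1 bears the methyl group and one hydrogen. C6 is the methylene end, with two hydrogens and no other group.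

Now, which bonds must change to get from left to right? Go through the two sides atom by atom. Two bonds form. C2-C6 joins the diazo carbon to the methylene end of propene, and N8-C1 joins the terminal nitrogen to the carbon that bears the methyl group. Does anything come apart? In the drawing, no atom leaves and no bonded pair separates. C2-N3 drops to a single bond. C6-C1 drops to a single bond. In the drawn product the two nitrogens are joined by a double bond, and the formal charges are gone.

And what stands on the right? Walk round the product: C2, N3, N8, C1, C6 and back to C2, a ring of five atoms. The ester and the cyano group both stay on C2, which is now a ring carbon with no hydrogen. The methyl group stays on C1, next to N8, and C1 keeps its hydrogen. C6 is the ring's methylene, between C1 and C2. You will also see that C2 and C1 are drawn as stereocentres. At the saddle point, the reacting atoms form a ring of five atoms.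

At B3LYP-D3(BJ)/def2-SVP in the gas phase: electronic energies, counted from the complex of the two partners; a bond's progress is the share made of its change in Wiberg bond order between the path's two ends. 21.4 kcal/mol up to the saddle point, -20.3 kcal/mol from end to end of the path. At the saddle point C2-C6 measures 2.25 Å (bond order 0.34) and N8-C1 measures 2.11 Å (bond order 0.38). On the mean the two forming bonds have come 37% of their way at the saddle point; the 657 steps of its class computed alike show a median of 34%, eight of ten between 27% and 39%: this step lies inside that span. These steps split at their median reaction energy, -23.3 kcal/mol: the more downhill half has its saddle points at a median of 32%, the other half at 37%: in this class the bonds have come less far at the saddle points of the more downhill steps; this step is of the less downhill half. Taken class by class, 87 classes computed alike: the classes' saddle points lie at a median of 27% in the third with the most downhill median reaction energies (-107.9 kcal/mol to -31.5 kcal/mol), 39% in the middle third, 51% in the third at the uphill end (-9.5 kcal/mol to +39.7 kcal/mol); this step's class, at -23.3 kcal/mol, belongs to the middle third; for related steps textbooks know this direction, the more downhill the earlier the saddle point, as the Hammond postulate. Within 7 points of the median of this step's class: there lie eight of ten or more of its steps, and so much a next step of the class has to allow for; less far the more downhill that next step is. For steps of this kind the more reliable ωB97M-V/def2-TZVP puts the reaction energy about 8 kcal/mol lower than B3LYP-D3(BJ)/def2-SVP does, which would make it about -28 kcal/mol for this step. At ωB97M-V/def2-TZVP the median reaction energy for this step's class would be about -31 kcal/mol in place of -23.3 kcal/mol.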